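Start with what you can read off the drawing. Here is the diene, `CO[C:7]1=[CH:2][CH:1]=[CH:9]C1`: a five-membered ring that carries a methoxy group on C7. Its double bonds join C7 to C2 and C1 to C9, and C7 and C9 are the two ends of the diene. The other partner, `N#C[CH:4]=[CH2:3]`, has a cyano group on C4, and C3 is its methylene end.

What can these two molecules do? Two new bonds form on every path, and the reacting atoms make a ring of six atoms. The paths named ortho form C7-C4 and C9-C3. The paths named meta form C7-C3 and C9-C4. In the same step C2-C1 rises to a double bond, C7-C2 drops to a single bond, C1-C9 drops to a single bond and C4-C3 drops to a single bond. Each pairing comes in two forms, endo and exo, and that gives you four products: the endo ortho path leads to `CO[C@@]12C=C[C@@H](C[C@H]1C#N)C2`, the exo meta path to `CO[C@@]12C=C[C@@H](C1)[C@@H](C#N)C2`, the exo ortho path to `CO[C@@]12C=C[C@@H](C[C@@H]1C#N)C2` and the endo meta path to `CO[C@]12C=C[C@H](C1)[C@@H](C#N)C2`.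

What would you expect from the structures alone? The forecaster reasoned that the methoxy group would push electron density onto C9 and that the cyano group would pull density from C3. It reasoned that the best match would pair C9 with C3 and leave C7 for C4. The meta paths should lose that match and lie noticeably higher. Within each pairing the endo path should lie below the exo path through a contact between the cyano group and the developing diene pi system. The forecaster thought that the split between ortho and meta would be larger than the split between endo and exo. The forecaster expected that both ortho paths would sit below both meta paths.

Unless something else is named, an energy here is an electronic energy at ωB97M-V/def2-TZVP on geometries from B3LYP-D3(BJ)/def2-SVP in the gas phase, and a barrier is counted from the separated molecules. The blind forecast that the barriers would rise in the order the endo ortho path, the exo ortho path, the endo meta path and the exo meta path holds as far as the calculation tells them apart: in rising order of the barrier in electronic energy above the separated molecules at ωB97M-V/def2-TZVP//B3LYP-D3(BJ)/def2-SVP in the gas phase: the endo ortho path, 11.7 kcal/mol; the exo ortho path, 12.8 kcal/mol; the endo meta path, 14.8 kcal/mol, and the exo meta path, 15.1 kcal/mol, about the same.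

How wide is the gap between the two ortho paths? The barrier in electronic energy above the separated molecules at ωB97M-V/def2-TZVP//B3LYP-D3(BJ)/def2-SVP in the gas phase of the endo ortho path lies 1.1 kcal/mol below that of the exo ortho path. The endo ortho path is favoured over the exo ortho path, of the paths computed. Beside the exo meta path, the barrier in electronic energy above the separated molecules at ωB97M-V/def2-TZVP//B3LYP-D3(BJ)/def2-SVP in the gas phase of the endo ortho path lies 3.4 kcal/mol below that of the exo meta path. And beside the endo meta path, the barrier in electronic energy above the separated molecules at ωB97M-V/def2-TZVP//B3LYP-D3(BJ)/def2-SVP in the gas phase of the endo ortho path lies 3.1 kcal/mol below that of the endo meta path.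

What do the transition states look like? Take the paths one at a time, with one convention in mind: charges are IAO charges and bond orders are Wiberg bond orders in the IAO basis, at B3LYP-D3(BJ)/def2-SVP. Begin with the ortho pairing. C7-C4 at the transition state of the endo ortho path, 2.51 Å, is longer than C9-C3, 2.02 Å, and at the transition state of the endo ortho path, C7-C4 is less advanced than C9-C3. Now the meta pairing, where C7-C3 and C9-C4 are the new bonds. C9-C4 at the transition state of the exo meta path, 2.26 Å, is longer than C7-C3, 2.12 Å. Back to the ortho pairing in its exo form. C7-C4 at the transition state of the exo ortho path, 2.59 Å, is longer than C9-C3, 2.00 Å, and at the transition state of the exo ortho path, C9-C3 is further along than C7-C4. Then the remaining meta form. C7-C3 at the transition state of the endo meta path, 2.13 Å, is shorter than C9-C4, 2.25 Å.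

Where do these saddle points sit along their paths? The transition state is early in all four paths.

And what about the products themselves? In rising order of the reaction energy in electronic energy between the separate, relaxed molecules of the two sides at ωB97M-V/def2-TZVP//B3LYP-D3(BJ)/def2-SVP in the gas phase: the endo meta path, -28.8 kcal/mol, and the endo ortho path, -28.7 kcal/mol, and the exo meta path, -28.7 kcal/mol, and the exo ortho path, -28.1 kcal/mol, about the same.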